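What can be read off the drawing before any energy is asked for? In `CN(C)C(=O)[CH:6]=[N+:4]=[N-:3]` the carbon C6 carries the dimethylamide carbonyl group and one hydrogen, and it is joined through N4 to the terminal N3. In `FC(F)(F)[C:2]#[CH:8]` the trifluoromethyl group sits on C2, while C8 bears only a hydrogen. C6-C2 forms and N3-C8 forms, giving the ring of `CN(C)C(=O)[C@H:6]1[N:4]=[N:3][CH:8]=[C:2]1C(F)(F)F`. At the transition state the reacting atoms form a ring of five atoms, with the amide carbonyl group s-cis to the reacting C6-N4 double bond.

How high would one put the barrier from this alone? The forecaster reasoned that the amide group would weaken C6 as the attacking end of the diazo compound. It thought that C8 would be the natural partner for C6, so that joining C6 to C2 should work against the electronic matching. It also expected the amide and trifluoromethyl groups, placed side by side, to push the barrier up. For the reaction energy the forecaster argued that trading pi bonds for two new sigma bonds should release much energy, though it expected the saturated ring carbon to take some of that back.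

A number needs its convention beforehand: barriers are counted from the separated molecules; unless something else is named they are given in electronic energy, in the gas phase, at ωB97M-V/def2-TZVP//B3LYP-D3(BJ)/def2-SVP. The saddle point then stands as a 13.7 kcal/mol barrier in electronic energy above the separated molecules at ωB97M-V/def2-TZVP//B3LYP-D3(BJ)/def2-SVP in the gas phase. On the height: the blind forecast of 20.0 kcal/mol for the barrier in electronic energy above the separated molecules at ωB97M-V/def2-TZVP//B3LYP-D3(BJ)/def2-SVP in the gas phase was 6.3 kcal/mol too high. The blind forecast of -42.0 kcal/mol for the reaction energy in electronic energy between the separate, relaxed molecules of the two sides at ωB97M-V/def2-TZVP//B3LYP-D3(BJ)/def2-SVP in the gas phase was 11.3 kcal/mol too high.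

Which kind of energy is meant? With vibrations in their ground state the calculation has a 14.7 kcal/mol barrier in electronic energy with zero-point energy above the separated molecules at ωB97M-V/def2-TZVP//B3LYP-D3(BJ)/def2-SVP in the gas phase. Next comes a 14.2 kcal/mol barrier in enthalpy above the separated molecules at ωB97M-V/def2-TZVP//B3LYP-D3(BJ)/def2-SVP in the gas phase. The following kind is a 27.1 kcal/mol barrier in free energy (harmonic, 1 atm) above the separated molecules at ωB97M-V/def2-TZVP//B3LYP-D3(BJ)/def2-SVP in the gas phase. How are the soft vibrations handled? In the treatment after Grimme each vibration's entropy lies between that of a harmonic oscillator and that of a free rotor, closer to the rotor the softer the vibration, while zero-point energy and enthalpy stay harmonic. Computed that way, the step has a 28.1 kcal/mol barrier in free energy (low modes after Grimme, 1 atm) above the separated molecules at ωB97M-V/def2-TZVP//B3LYP-D3(BJ)/def2-SVP in the gas phase. What of the standard state? Changing it leaves a 25.3 kcal/mol barrier in free energy (harmonic, 1 M) above the separated molecules at ωB97M-V/def2-TZVP//B3LYP-D3(BJ)/def2-SVP in the gas phase, or with the Grimme treatment a 26.2 kcal/mol barrier in free energy (low modes after Grimme, 1 M) above the separated molecules at ωB97M-V/def2-TZVP//B3LYP-D3(BJ)/def2-SVP in the gas phase.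

And what does the choice of level do? Side by side, on the geometries optimised at B3LYP-D3(BJ)/def2-SVP, the saddle point's and those of the minima on both sides, the barrier in electronic energy above the separated molecules in the gas phase comes to 8.3 kcal/mol at B3LYP-D3(BJ)/def2-SVP, 8.1 kcal/mol at PBE0-D3(BJ)/def2-SVP, 12.0 kcal/mol at PBE0-D3(BJ)/def2-TZVP, 14.1 kcal/mol at ωB97X-D/6-311+G(d,p) and 13.7 kcal/mol at ωB97M-V/def2-TZVP. Against the geometry's own level, going from B3LYP-D3(BJ)/def2-SVP to PBE0-D3(BJ)/def2-SVP//B3LYP-D3(BJ)/def2-SVP, in electronic energy in the gas phase, moves the barrier, counted from the separated molecules, by 0.3 kcal/mol, which counts as about the same. With the other basis, going from B3LYP-D3(BJ)/def2-SVP to PBE0-D3(BJ)/def2-TZVP//B3LYP-D3(BJ)/def2-SVP, in electronic energy in the gas phase, raises the barrier, counted from the separated molecules, by 3.7 kcal/mol. Finally, going from B3LYP-D3(BJ)/def2-SVP to ωB97X-D/6-311+G(d,p)//B3LYP-D3(BJ)/def2-SVP, in electronic energy in the gas phase, raises the barrier, counted from the separated molecules, by 5.7 kcal/mol.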